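Which bonds have to be made and broken in `[BH3-:4][NH3+:9].Clc1cccc(C[CH:1]=[O:7])c1>>[BH2:4][NH2:9].Clc1cccc(C[CH2:1][OH:7])c1`? H9-O7 and H4-C1 form. H9-N9 and B4-H4 break. C1-O7 drops to a single bond. That is two bonds formed and two broken, all in the same step.

What does each partner bring to these changes? Ammonia borane, `[BH3-:4][NH3+:9]`, has three hydrogens on boron B4 and three on nitrogen N9. H4 is one of the hydrogens on boron and H9 is one of those on nitrogen. As drawn, B4 bears a formal negative charge and N9 a formal positive one. The aldehyde, `[O:7]=[CH:1]Cc1cccc(Cl)c1`, has C1 as its carbonyl carbon and O7 as its carbonyl oxygen. C1 carries one hydrogen and a methylene group, and that methylene group joins it to a six-membered benzene ring with chlorine in the meta position.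

Where does each hydrogen go? H9 leaves N9 and ends up on O7. H4 leaves B4 and ends up on C1. The hydrogen from nitrogen therefore goes to oxygen, and the hydrogen from boron goes to carbon.

What stands on the far side of the step? The aldehyde has become the primary alcohol `[OH:7][CH2:1]Cc1cccc(Cl)c1`, in which C1 bears two hydrogens, the former H4 among them, and O7 bears the former H9. The other product is `[BH2:4][NH2:9]`, in which B4 and N9 each keep two hydrogens and bear no formal charge as drawn. Each of these two atoms has four bonds in ammonia borane and three in this product.

Does anything change in the rest of the aldehyde? The ring, its chlorine and the methylene group carry none of the bonds that change.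

How high does the saddle point between these two sides stand?

No structure was relaxed in a solvent: each number there rests on single points at the gas-phase geometries and is set against the gas phase; energies are electronic, at B3LYP-D3(BJ)/def2-SVP, the barrier counted from the complex of the two partners; 0.5 kcal/mol or less counts as about the same. The calculation finds a barrier of 9.1 kcal/mol in the gas phase. In acetonitrile the conductor-like model raises the barrier by 4.3 kcal/mol and SMD raises it by 6.0 kcal/mol. In toluene the conductor-like model raises the barrier by 2.4 kcal/mol and SMD raises it by 2.7 kcal/mol. Acetonitrile leaves the barrier 1.9 kcal/mol above where toluene leaves it, both in the conductor-like model.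

Which atoms take part in the bond changes? The charges are IAO charges. The named atoms are B4, N9, H9 and H4 of ammonia borane and C1 and O7 of the aldehyde group; at them H9-N9 and B4-H4 break, H9-O7 and H4-C1 form, and C1-O7 drops to a single bond. At the transition state the named atoms bear 0.12 e less charge, signs aside, than at the reactant end of the path. Of every 100 steps computed alike whose named atoms bear over 0.10 e less charge, signs aside, at the transition state, acetonitrile in the conductor-like model lowers the barrier in 31, leaves it about the same in 36 and raises it in 33: this step is one of the 33 with the higher barrier; in SMD acetonitrile raises this step's barrier.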